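`CO[C:5]1=[C:6](OC)[CH2:3][C:4](=O)[O:1][CH2:8]1>>CO[C:5]([C:6](OC)=[CH2:3])=[CH2:8].O=[C:4]=[O:1]`

`CO[C:5]1=[C:6](O[Si](C)(C)C)[CH2:3][C:4](=O)[O:1][CH2:8]1>>CO[C:5]([C:6](O[Si](C)(C)C)=[CH2:3])=[CH2:8].O=[C:4]=[O:1]`

The pair shown is made of two reactions of a single class: each time, from left to right as drawn, a retro-hetero-Diels-Alder loss of carbon dioxide from a 3,6-dihydro-2-pyranone to a diene.

Same in both reactions: the left-hand side is one molecule, a six-membered ring with one ring oxygen and one ring carbonyl, and the right-hand side is two molecules, an open-chain diene and carbon dioxide. Ring order on the left: O1, C4, C3, C6, C5, C8, with C4 as the carbonyl carbon and the ring double bond between C5 and C6. A methoxy group sits on C5 in both members, on both sides. Carbon dioxide holds C4, O1 and the carbonyl oxygen; the diene holds the chain C3, C6, C5, C8.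

Two bonds break: C3-C4 and C8-O1. C3-C6 rises to a double bond. C5-C8 rises to a double bond. C6-C5 drops to a single bond. O1-C4 rises to a double bond.

The changed group is the one on C6, attached through its oxygen: a methoxy group in the methoxy member, a trimethylsiloxy group in the trimethylsiloxy member. It sits on C6 on both sides, so directly on an atom whose bonds change. On the left, C6 is next to C3, one end of the broken C3-C4 bond, and two bonds away from C8, one end of the broken C8-O1 bond. On the right, C6 is an inner carbon of the diene.

Either member's reaction energy is a difference between the separate, relaxed molecules of the two sides: right-hand side less left-hand side; the level B3LYP-D3(BJ)/def2-SVP and the gas phase are common to the four reaction energies; the four numbers rest on the structures optimised at B3LYP-D3(BJ)/def2-SVP, on which the harmonic frequencies are computed at the same level; two reaction energies within 1.0 kcal/mol of each other are too close to call; otherwise the more negative one is named as the lower; zero-point correction means adding, for each molecule, the energy that its harmonic vibrations keep at absolute zero.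

The methoxy member has a reaction energy of -6.0 kcal/mol in electronic energy, the trimethylsiloxy member one of -2.1 kcal/mol; the difference comes to 3.9 kcal/mol, and the lower value belongs to the methoxy member.

In the zero-point-corrected energy the methoxy member shows a reaction energy of -9.3 kcal/mol, the trimethylsiloxy member one of -5.6 kcal/mol; the difference comes to 3.7 kcal/mol, and the lower value belongs to the methoxy member.

On paper, the trimethylsiloxy member's reaction forwards and the methoxy member's backwards add up to an exchange, whose energy is the trimethylsiloxy member's reaction energy less the methoxy member's.

As the kind of energy changes, the methoxy member's reaction energy shifts by -3.3 kcal/mol, the trimethylsiloxy member's by -3.5 kcal/mol: the difference goes from +3.9 kcal/mol to +3.7 kcal/mol, a change of 0.2 kcal/mol.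

From 247 reactions of this class 300 pairs were formed and counted: the median shift of a reaction energy is 3.7 kcal/mol in size, the median change of a difference 0.1 kcal/mol; eight in ten differences change by 0.3 kcal/mol or less; of 215 pairs with a lower member in electronic energy, that member is still the lower in the zero-point-corrected energy in 206, the other one in none, and the call is too close in 9; the pairs counted for the class include this pair.

If a further pair from the class is to be judged, carry the difference in electronic energy over unchanged; eight times out of ten the difference in the zero-point-corrected energy lies within 0.3 kcal/mol of that; the ranking is kept in 206 of 215 ranked pairs; for a single reaction energy the median shift is 3.7 kcal/mol: at least twice a difference's 0.1 kcal/mol; whether the harmonic treatment is right in itself, these counts do not say.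

The rule, applied to this pair, misses by 0.2 kcal/mol, within the 0.3 kcal/mol allowed; and the methoxy member keeps the lower reaction energy from electronic energy to the zero-point-corrected energy.

How often such an estimate holds was counted on some computed cases of the class; for further cases it may hold less often.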